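Take a look at this step, class: `c1ccc([C:2]#[N+:9][S-:8])cc1.C/[CH:6]=[CH:4]\OC(F)(F)F>>C[C@H:6]1[S:8][N:9]=[C:2](c2ccccc2)[C@H:4]1OC(F)(F)F`. The forecaster pictured a linear dipole with the sp carbon C2 at one end and the sulfur S8 at the other.

The step drawn here, read from left to right, is a 1,3-dipolar cycloaddition of a nitrile sulfide to an alkene. Partner A is `[S-:8][N+:9]#[C:2]c1ccccc1`, which bears C2, S8 and N9, and partner B is `C/[CH:6]=[CH:4]\OC(F)(F)F`, which bears C4 and C6. Read the drawing with me. C2-C4 and S8-C6 form, and a five-membered ring of C2, C4, C6, S8 and N9 closes. C4 carries the trifluoromethoxy group and C6 carries the methyl group. C4-C6 drops to a single bond, and C2-N9 drops from a triple to a double bond.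

What would you make of the alkene? The forecaster reasoned that the trifluoromethyl group drained the oxygen lone pair and that the alkene was only mildly electron-rich. And the new bonds? The forecaster reasoned that sulfur formed long bonds. It expected C2-C4 and S8-C6 to stand stretched well beyond their product values at the transition state, with S8-C6 the longer of the two. The forecaster reasoned that the ring closure would be strongly exergonic, with two pi bonds turned into two sigma bonds. It concluded that the transition state would be early. And the barrier? The forecaster expected a mild electronic penalty from a reactive dipole and an unactivated alkene. It expected the entropic cost of bringing two molecules together to come on top of that penalty. The forecaster guessed a figure for that free-energy barrier and a length for each new bond.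

Now to the calculation. What does the saddle point look like? The optimised structure has a single imaginary frequency of 413i cm-1, and the path has a single stage. Start with the carbon-carbon contact: the saddle point holds C2-C4 at 2.21 Å at the transition state. The forecast of 2.25 Å for C2-C4 proved 0.04 Å too long, which counts as a hit. The path ends with C2-C4 at 1.53 Å at the product end of the path.

Now the contact to sulfur, where you find S8-C6 at 2.65 Å at the transition state. The forecast of 2.55 Å for S8-C6 proved 0.10 Å too short, which counts as a hit. The product end carries S8-C6 at 1.86 Å at the product end of the path.

How is the motion shared out in the imaginary mode? C2-C4 makes up 76% of the stretching of the two forming bonds in the imaginary mode, and S8-C6 makes up 24% of the stretching of the two forming bonds in the imaginary mode.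

How far have the bonds come? You need the scale for that: charges are IAO charges and bond orders are Wiberg bond orders in the IAO basis, at B3LYP-D3(BJ)/def2-SVP. The dipole and the alkene each have a bond to watch, and there you find a bond order of 2.13 for C2-N9 at the transition state and a bond order of 1.56 for C4-C6. The two new contacts stand at a bond order of 0.31 for C2-C4 and a bond order of 0.30 for S8-C6. C2-C4 has made 32% of its change in bond order, and S8-C6 has made 31% of its change in bond order. On average the two forming bonds stand at 31% of their change in bond order. On the position of the saddle point, the blind forecast that the transition state would be early holds: the saddle point is early.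

Has charge moved between the partners? Partner A has given up 0.04 e of charge at the transition state, and partner B has taken up 0.04 e of charge at the transition state. Look at the sulfur, which carries a charge of -0.11 e on S8 at the reactant end of the path and a charge of 0.04 e on S8 at the transition state.

What does it cost to reach this geometry? Here the level is ωB97M-V/def2-TZVP//B3LYP-D3(BJ)/def2-SVP in the gas phase, energies are told in free energy (low modes after Grimme, 1 M) and a barrier is measured from the separated molecules, save where something else is named. Take the electronic energy of the saddle point apart: the 17.5 kcal/mol of electronic energy to distort partner A, the 9.7 kcal/mol of electronic energy to distort partner B and the electronic interaction energy of -19.3 kcal/mol between them add up to the barrier of 7.9 kcal/mol in electronic energy above the separated molecules at B3LYP-D3(BJ)/def2-SVP in the gas phase.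

Back to free energy now. The step as a whole carries a -31.9 kcal/mol reaction energy between the separate, relaxed molecules of the two sides, in free energy (low modes after Grimme, 1 M) at ωB97M-V/def2-TZVP//B3LYP-D3(BJ)/def2-SVP in the gas phase. And how high is the climb? The calculation arrives at a 24.9 kcal/mol barrier above the separated molecules, in free energy (low modes after Grimme, 1 M) at ωB97M-V/def2-TZVP//B3LYP-D3(BJ)/def2-SVP in the gas phase. The blind forecast of 23.0 kcal/mol for the barrier in free energy (low modes after Grimme, 1 M) above the separated molecules at ωB97M-V/def2-TZVP//B3LYP-D3(BJ)/def2-SVP in the gas phase proved 1.9 kcal/mol too low, which counts as a hit.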